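The step to be worked out is `CN[C:8]1([NH:2]C)[CH2:9][CH:1]1O>>CN[C:8](=[CH2:9])[CH:1](O)[NH:2]C`. How high is the barrier above the reactant, and how long are C1-N2, C1-C9 and N2-C8 at the transition state?

Bond orders (Wiberg, IAO basis) and IAO charges are ours, at B3LYP-D3(BJ)/def2-SVP on the geometries of the RGD1 data set. The saddle point and the energies are that set's own: electronic energies at B3LYP-D3/TZVP in the gas phase, each side as the set optimised it. The set assigned the saddle point to this reaction with a trained classifier, and it reports no path followed from it at a DFT level.

Which bonds change? The reactant `CN[C:8]1([NH:2]C)[CH2:9][CH:1]1O` is a three-membered carbon ring made of C1, C8 and C9. C8 carries two methylamino groups, one of them through N2, and C1 carries the hydroxyl group. In the product `[CH2:9]=[C:8](NC)[CH:1](O)[NH:2]C` the ring is open. C1-C9 breaks, N2-C8 breaks, C1-N2 forms, and C8-C9 rises to a double bond. The four reacting atoms C1, N2, C8 and C9 make up a four-membered ring at the saddle point.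

What would one expect for the geometry? The forecaster reasoned that the ring bond should be the one that gives way readily. It thought that the second amino group on C8 would steady that carbon, so the bond from C8 to the migrating nitrogen should be only moderately stretched.

For the saddle point the calculation gives 2.18 Å for C1-N2 and 2.38 Å for C1-C9 and 1.69 Å for N2-C8 at the transition state. On the ring bond: the forecast of 2.10 Å for C1-C9 was 0.28 Å too short. On the bond to the leaving nitrogen: the forecast of 1.90 Å for N2-C8 was 0.21 Å too long.

How far has each bond come? In bond order, C1-C9 stands at 85% of its change in bond order, and N2-C8 stands at 40% of its change in bond order. For the new bond, C1-N2 stands at 30% of its change in bond order. The double bond in the making shows a C8-C9 bond order of 1.30.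

How high is the barrier? The forecaster argued that opening the small ring would repay part of the cost. It judged that three bonds changing at once, with a nitrogen shifting between neighbouring carbons, should nonetheless be demanding.

The calculation gives a 61.0 kcal/mol barrier above the reactant. On this height: the blind forecast of 38.0 kcal/mol for the barrier was 23.0 kcal/mol too low.

What of the other direction? The calculation gives a reaction energy of -19.0 kcal/mol. The back reaction faces a reverse barrier of 79.9 kcal/mol above the product.

In short: a barrier of 61.0 kcal/mol above the reactant at B3LYP-D3/TZVP; C1-N2 at 2.18 Å and C1-C9 at 2.38 Å and N2-C8 at 1.69 Å at the transition state.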